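A forecaster handed only the structures would look at the ester group and at the pyridine ring standing two carbons away from its alkoxy oxygen. The reaction as drawn is `C[C:3](=[O:7])[O:4][CH2:8][CH2:2]c1ccncc1>>C[C:3]([OH:7])=[O:4].c1cc([CH:2]=[CH2:8])ccn1`. As drawn, from left to right, this step is an ester pyrolysis (syn elimination of an acid from a carboxylic or carbonic ester).

The reactant `C[C:3](=[O:7])[O:4][CH2:8][CH2:2]c1ccncc1` has a carbonyl carbon, C3, that carries a methyl group, a double bond to O7 and a single bond to O4. O4 is bonded to the methylene carbon C8, and C8 is bonded to C2. C2 bears H2 and the ring, attached through the ring carbon opposite the ring nitrogen. The methyl group and the ring nitrogen take no part in the bonds that change as drawn. On the way to the products `C[C:3](=[O:4])[OH:7]` and `[CH2:8]=[CH:2]c1ccncc1`, H2-O7 forms, H2-C2 breaks and C8-O4 breaks. C2-C8 rises to a double bond. C3-O7 drops to a single bond, and O4-C3 gains double-bond character. The reacting atoms H2, C2, C8, O4, C3 and O7 form a ring of six atoms at the transition state.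

The forecaster pictured one concerted event in which O7 took H2 from C2 as C8-O4 gave way. It reasoned that no ionic stabilization would be available in the gas phase. The forecaster judged the effect of the ring against the plain ester without it. It reasoned that the forming C2-C8 double bond would be conjugated with the ring in the product. The forecaster mistakenly assumed that an electron-poor ring would offer limited help to any carbanion-like character at C2, when such a ring in fact stabilizes an adjacent negative charge well. It argued that conjugation and a weakened H2-C2 bond should still bring the barrier somewhat below that of the plain ester. The forecaster concluded with a single figure on that side of the plain case. It expected both H2-C2 and H2-O7 to be stretched, with the hydrogen roughly midway in the transfer. The forecaster judged that C8-O4 would be substantially broken and that the alkene would be partly formed. It concluded that the transition state should be central.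

The level is ωB97M-V/def2-TZVP//B3LYP-D3(BJ)/def2-SVP in the gas phase and the energies are given in electronic energy, unless something else is named; a barrier is counted from the minimum at the reactant end of the path. How high is the climb from the ester to the transition state? The barrier in electronic energy above the minimum at the reactant end of the path in the gas phase, always with the saddle point and the minima on both sides as optimised at B3LYP-D3(BJ)/def2-SVP, comes to 43.0 kcal/mol at B3LYP-D3(BJ)/def2-SVP, 46.0 kcal/mol at B3LYP-D3(BJ)/6-31G(d), 47.3 kcal/mol at ωB97X-D/def2-SVP, 47.0 kcal/mol at ωB97X-D/def2-TZVP and 47.0 kcal/mol at ωB97M-V/def2-TZVP. The blind forecast of 40.0 kcal/mol for the barrier in electronic energy above the minimum at the reactant end of the path at ωB97M-V/def2-TZVP//B3LYP-D3(BJ)/def2-SVP in the gas phase came out 7.0 kcal/mol too low. The elimination as a whole comes with a 9.5 kcal/mol reaction energy in electronic energy between the minima at the two ends of the path at ωB97M-V/def2-TZVP//B3LYP-D3(BJ)/def2-SVP in the gas phase. Going from the gas phase to the SMD (solvation model based on density) continuum model of toluene at B3LYP-D3(BJ)/def2-SVP, in electronic energy, moves the barrier, counted from the reactant at its lowest located minimum, by 0.1 kcal/mol, which counts as about the same. Going from the gas phase to the SMD (solvation model based on density) continuum model of acetonitrile at B3LYP-D3(BJ)/def2-SVP, in electronic energy, moves the barrier, counted from the reactant at its lowest located minimum, by 0.3 kcal/mol, which counts as about the same.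

What do the changing bonds look like along the path? Start with the carbon that gives up its hydrogen: the optimised structures have H2-C2 measuring 1.10 Å at the reactant end of the path and H2-C2 measuring 1.41 Å at the transition state. The forecast of 1.35 Å for H2-C2 came out 0.06 Å too short, which counts as a hit. Across the hydrogen, on the oxygen side, the calculation has H2-O7 measuring 0.98 Å at the product end of the path and H2-O7 measuring 1.21 Å at the transition state. For the transfer to oxygen, the forecast of 1.25 Å for H2-O7 came out 0.04 Å too long, which counts as a hit. The carbon-oxygen bond that breaks shows C8-O4 measuring 1.44 Å at the reactant end of the path and C8-O4 measuring 1.84 Å at the transition state. The ring of reacting atoms has an angle H2-C2-C8-O4 of -18° at the transition state.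

Which atoms move in the motion across the barrier? The transition state has a single imaginary frequency of 1566i cm-1. In that mode, H2-C2 makes up 52% of the stretching of the three forming and breaking bonds in the imaginary mode, and H2-O7 makes up 48% of the stretching of the three forming and breaking bonds in the imaginary mode. C8-O4 makes up 1% of the stretching of the three forming and breaking bonds in the imaginary mode.

The electrons come next. By bond order is meant the Wiberg bond order in the IAO basis, by charge the IAO charge, at B3LYP-D3(BJ)/def2-SVP. The migrating hydrogen appears as H2 with a charge of 0.16 e at the reactant end of the path and H2 with a charge of 0.29 e at the transition state. The carbon it departs from appears as C2 with a charge of -0.26 e at the reactant end of the path and C2 with a charge of -0.35 e at the transition state. The oxygen parting from C8 appears as O4 with a charge of -0.35 e at the reactant end of the path and O4 with a charge of -0.41 e at the transition state.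

For the bonds that form and break, the calculation gives an H2-O7 bond order of 0.44, an H2-C2 bond order of 0.38 and a C8-O4 bond order of 0.49. Elsewhere in the ring of reacting atoms stand a C2-C8 bond order of 1.28, an O4-C3 bond order of 1.43 and a C3-O7 bond order of 1.41.

How far has each bond come on its way to the product? H2-O7 has covered 55% of the way to its product bond order, and H2-C2 has covered 60% of the way to its product bond order. C8-O4 has covered 47% of the way to its product bond order. On average the three forming and breaking bonds stand at 54% of their change in bond order. The blind forecast that the transition state would be central holds: this is a central transition state.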